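Consider the groups around the reacting atoms in `c1cc(Cl)cc(c1OC)N1CC[N:8](CC1)[C@H]1CCOC1=O.C[CH2:5][Br:1]>>C1[C@@H](C(OC1)=O)[N+:8]1(CCN(CC1)c1cc(Cl)ccc1OC)[CH2:5]C.[Br-:1]`. N8 is a piperazine nitrogen: it carries two ring methylene groups and the branched ring carbon of the lactone, and that carbon stands next to the lactone carbonyl. C5 is the methylene carbon of the bromoethane, and it carries a methyl group and Br1. Two bonds change: N8-C5 forms and C5-Br1 breaks. In the product N8 bears a formal positive charge and Br1 is bromide.

The drawing shows an SN2 attack on an alkyl halide by a tertiary amine.

The forecaster reasoned that two neutral molecules would give a pair of opposite charges, and it expected that separation to be costly. The forecaster judged N8 a fairly poor nucleophile for a tertiary amine, and it thought the neighbouring carbonyl group would draw electron density from the lone pair. The methyl group on C5 should make that carbon less accessible than a methyl halide. The forecaster expected all of this to raise the barrier. The forecaster pictured a late transition state, with the carbon-bromine bond greatly stretched. Close approach to N8 should be difficult, so the forming N8-C5 bond should stay well longer than a finished bond.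

The two reacting bonds appear as 2.04 Å for N8-C5 and 2.53 Å for C5-Br1 at the transition state. For reference, the calculation returns C5-Br1 of length 1.96 Å at the start of the path and N8-C5 at 1.52 Å at the product end of the path. For the forming bond, the blind forecast of 2.05 Å for N8-C5 at the saddle ended up 0.01 Å too long. The guess of 2.55 Å for C5-Br1 lay 0.02 Å too long. The three reacting atoms are described by N8-C5-Br1 at 159° in the transition structure.

The charges and the Wiberg bond orders stem from GFN2-xTB. On that measure the computed structure has N8-C5 with a bond order of 0.32 at the transition state and C5-Br1 with a bond order of 0.54. Which partner gives electrons? The substrate has given up charge at the transition state, and the bromoethane has taken up charge at the saddle point.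

Turning to the height of the step, the zero is the separated molecules, in gas-phase electronic energy, except where stated. OrbMol v2 (a neural network potential) provided both energies and geometries. The step comes with a barrier that comes to 25.8 kcal/mol. The blind forecast of 26.0 kcal/mol for the barrier came out 0.2 kcal/mol too high. The barrier belongs to a single starting conformer. The potential imitates ωB97M-V with def2-TZVPD.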